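One look at the structures and the thought goes to the ring with the nitrogen-nitrogen double bond inside it: `FC(F)(F)[C:9]1=[C:7](c2ncco2)[CH2:4][N:5]=[N:3][CH2:1]1>>FC(F)(F)[C:9]([C:7](c1ncco1)=[CH2:4])=[CH2:1].[N:5]#[N:3]`.

The ring has six atoms. C1 and C4 are its two methylene carbons. C1 is bonded to N3 and to C9, and C9 bears the trifluoromethyl group. C4 is bonded to N5 and to C7, and C7 bears the oxazolyl ring. C7 and C9 share the carbon-carbon double bond of the ring, and N3 and N5 share the other double bond.

What has to change can be read from the two sides of the arrow. C1-N3 and C4-N5 break, and the nitrogen pair leaves as dinitrogen with a triple bond. C4-C7 rises to a double bond, C9-C1 rises to a double bond, and C7-C9 drops to a single bond.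

As drawn, from left to right, this step is a retro-Diels-Alder loss of dinitrogen from a 3,6-dihydropyridazine to a diene.

How would the transition state look to somebody who has only these drawings? The forecaster thought the driving force was enormous, since dinitrogen was so stable a fragment and the diene would gain full conjugation. A step of that kind should pass through a transition state that resembles the reactant. The forecaster concluded that the transition state would be early.

How high should the climb be? The forecaster expected the stability of dinitrogen to be felt already at the saddle point. The forecaster reasoned that the ring would need little distortion to get there. The forecaster inferred its figure for the barrier from those two thoughts.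

Would the two breaking bonds stretch alike? The forecaster expected them to differ. The forecaster mistakenly thought that character developing on C4 should spread into the oxazolyl ring beside C7, but that ring sits on the middle carbon of the allyl unit, and such character spreads to C9 instead. On the forecaster's premise, the trifluoromethyl group on C9 should do less for C1. The forecaster concluded that C4-N5 would be slightly the longer of the two at the saddle point. The forecaster judged that both lengths would stay moderate, and it assigned a figure to each.

Now for the height of the path. Energies are given in electronic energy at B3LYP-D3(BJ)/def2-TZVP//B3LYP-D3(BJ)/def2-SVP in the gas phase, unless something else is named, and a barrier is counted from the minimum at the reactant end of the path. The loss of dinitrogen from this ring faces a barrier in electronic energy above the minimum at the reactant end of the path at B3LYP-D3(BJ)/def2-TZVP//B3LYP-D3(BJ)/def2-SVP in the gas phase that comes to 9.0 kcal/mol. The blind forecast of 26.0 kcal/mol for the barrier in electronic energy above the minimum at the reactant end of the path at B3LYP-D3(BJ)/def2-TZVP//B3LYP-D3(BJ)/def2-SVP in the gas phase came out 17.0 kcal/mol too high. The step as a whole comes with a -35.2 kcal/mol reaction energy in electronic energy between the minima at the two ends of the path at B3LYP-D3(BJ)/def2-TZVP//B3LYP-D3(BJ)/def2-SVP in the gas phase.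

Next, the geometry of the two breaking bonds. The starting ring has C4-N5 at 1.50 Å at the reactant end of the path and C1-N3 at 1.51 Å.

At the saddle point the optimised structure has C4-N5 at 1.76 Å at the transition state. The forecast of 2.15 Å for C4-N5 came out 0.39 Å too long.

The bond on the side of the trifluoromethyl group comes next, with C1-N3 at 1.93 Å. The forecast of 2.05 Å for C1-N3 came out 0.12 Å too long, which counts as a hit. The forecast that C4-N5 would be the longer of the two does not hold: C1-N3 is the longer at the saddle point.

What remains is the bonding at that point. By bond order is meant the Wiberg bond order in the IAO basis, by charge the IAO charge, at B3LYP-D3(BJ)/def2-SVP. For the breaking bonds the calculation has a bond order of 0.62 for C4-N5 at the transition state and a bond order of 0.51 for C1-N3. Within the carbon chain of the diene, the saddle point has a bond order of 1.23 for C4-C7, a bond order of 1.34 for C9-C1 and a bond order of 1.42 for C7-C9. The departing nitrogen pair shows a bond order of 2.39 for N3-N5.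

The charges on the four atoms of the breaking bonds can be set side by side for both points. N3 carries -0.08 e on N3 at the reactant end of the path and -0.05 e on N3 at the transition state. N5 carries -0.08 e on N5 at the reactant end of the path and -0.03 e on N5 at the transition state. C1 carries -0.19 e on C1 at the reactant end of the path and -0.23 e on C1 at the transition state. C4 carries -0.19 e on C4 at the reactant end of the path and -0.19 e on C4 at the transition state.

How does the path run, and how far have the bonds come at its summit? The path has a single stage. The calculation assigns the step a synchronicity of 0.86 at the transition state. C4-N5 has made 35% of its change in bond order at the transition state. C1-N3 has made 47% of its change in bond order. Over the pair, the two breaking bonds have made 41% of their change in bond order on average. The blind forecast that the transition state would be early does not hold: the saddle point is central.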